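In `COC(=O)c1c[c:2](=[O:3])[nH:6]cn1.[OH2:1]>>COC(=O)c1c[c:2]([OH:3])[n:6]cn1.[OH2:1]`, the ring carbon C2 bears the carbonyl oxygen O3, and its ring neighbour N6 bears H6. The step drawn here, read from left to right, is a tautomerisation by a 1,3-proton shift over one relay molecule. Partner A is `COC(=O)c1c[c:2](=[O:3])[nH:6]cn1`, which bears C2, O3, H6 and N6, and partner B is `[OH2:1]`, which bears O1 and H1. The ring of partner A holds six atoms, two of them nitrogen. The methyl ester group stands on the ring carbon next but one to C2, and on the far side N6 is joined to a ring carbon that links it to the second ring nitrogen. Partner B carries H1 on O1, and nothing else stands on that oxygen apart from its second hydrogen.

Two bonds form, H6-O1 and O3-H1, and two break, H6-N6 and O1-H1, while C2-O3 drops to a single bond. Several questions are open from the drawing alone. Does an intermediate lie on the way, or does one motion carry both hydrogens across? Which bonds have come furthest at the saddle point? Which partner gives up electrons, and which one pays for the change of shape?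

The path has a single stage, and along the path H6-O1 and H6-N6 change together. Along the path O3-H1 and O1-H1 change together. The optimised saddle point, with a single imaginary frequency of 914i cm-1, has lengths of 1.12 Å for H6-O1 and 1.38 Å for O3-H1 and 1.43 Å for H6-N6 and 1.10 Å for O1-H1 at the transition state. For the progress of each bond, by bond order is meant the Wiberg bond order in the IAO basis, by charge the IAO charge, at B3LYP-D3(BJ)/ma-def2-SVP (with p functions on hydrogen). Which of the two new bonds has come further? H6-O1 has covered 63% of the way to its product bond order at the transition state, and O3-H1 has covered 36% of the way to its product bond order. On the breaking side, H6-N6 has covered 63% of the way to its product bond order, and O1-H1 has covered 36% of the way to its product bond order. On average the four forming and breaking bonds stand at 49% of their change in bond order, and this is a central transition state.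

Which way does charge move between the partners? Partner B has given up 0.15 e of charge at the transition state, and partner A has taken up 0.15 e of charge at the transition state. The oxygen of the relay carries -0.75 e on O1 at the reactant end of the path and -0.60 e on O1 at the transition state.

For the energies that come next, the level here is ωB97M-V/def2-TZVP//B3LYP-D3(BJ)/ma-def2-SVP (with p functions on hydrogen) in a conductor-like polarizable continuum model of water and the kind of energy free energy (low modes after Grimme, 1 M), save where another is named; a barrier is measured from the complex of the two partners; the geometries were optimised in that medium too. What does it cost to bend each partner into shape? The electronic distortion energy of partner B at B3LYP-D3(BJ)/ma-def2-SVP (with p functions on hydrogen) in a conductor-like polarizable continuum model of water, 8.9 kcal/mol, is smaller than that of partner A, 45.2 kcal/mol. The two distorted partners then meet with an electronic interaction energy of -43.9 kcal/mol between the two distorted partners at the transition state at B3LYP-D3(BJ)/ma-def2-SVP (with p functions on hydrogen) in a conductor-like polarizable continuum model of water. How high is the climb? The calculation gives a barrier of 14.2 kcal/mol in free energy (low modes after Grimme, 1 M) above the complex of the two partners at ωB97M-V/def2-TZVP//B3LYP-D3(BJ)/ma-def2-SVP (with p functions on hydrogen) in a conductor-like polarizable continuum model of water. Where does the step end? The path closes with a reaction energy in free energy (low modes after Grimme, 1 M) between the minima at the two ends of the path at ωB97M-V/def2-TZVP//B3LYP-D3(BJ)/ma-def2-SVP (with p functions on hydrogen) in a conductor-like polarizable continuum model of water that comes to 3.7 kcal/mol.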